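We start with what sits on the board: `C[S@@:2](=[O:5])[CH2:3][CH:4](C1CC1)C1CC1>>C[S:2][OH:5].C1CC1[C:4](C1CC1)=[CH2:3]`. S2 carries a methyl group and O5, and C3 is its third neighbour. C3 is a methylene carbon. Beside it stands C4, which bears H4 and two cyclopropyl groups. Each of those rings has three carbons. On the right, S2 keeps its methyl group and holds O5, which now holds the former H4. C3 and C4 make up an alkene with a methylene end. Reading across, H4-O5 forms, H4-C4 breaks, C3-S2 breaks, S2-O5 drops to a single bond and C4-C3 rises to a double bond.

The step drawn here, read from left to right, is a sulfoxide syn elimination.

What would we have said from the drawing alone? The forecaster reasoned that a tertiary carbon flanked by two cyclopropyl rings gave H4 a weaker bond than a primary one. The forecaster thought the rings would stabilise the developing double bond at C4 by conjugation, and it reasoned that this would lower both the barrier and the reaction energy. The forecaster judged the step uphill in electronic energy, because a carbon-sulfur bond and a carbon-hydrogen bond would be traded for an oxygen-hydrogen bond and a pi bond. It expected a reaction energy that stayed positive but was tempered by that conjugation, and it guessed a barrier from the same reasoning.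

Now for the climb itself: here the level is ωB97M-V/def2-TZVP//B3LYP-D3(BJ)/def2-SVP in the gas phase, energies are told in electronic energy and a barrier is measured from the reactant at its lowest located minimum, save where something else is named. The calculation arrives at a barrier that comes to 38.1 kcal/mol above the reactant at its lowest located minimum, in electronic energy at ωB97M-V/def2-TZVP//B3LYP-D3(BJ)/def2-SVP in the gas phase. The blind forecast of 27.0 kcal/mol for the barrier in electronic energy above the reactant at its lowest located minimum at ωB97M-V/def2-TZVP//B3LYP-D3(BJ)/def2-SVP in the gas phase proved 11.1 kcal/mol too low.

From where do we count? The end of the path offers a second starting point, with a barrier that comes to 35.3 kcal/mol above the minimum at the reactant end of the path, in electronic energy at ωB97M-V/def2-TZVP//B3LYP-D3(BJ)/def2-SVP in the gas phase.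

Next we keep the structures and change the method. One set of structures, the saddle point and the minima on both sides as optimised at B3LYP-D3(BJ)/def2-SVP, gives a barrier in electronic energy above the reactant at its lowest located minimum in the gas phase of 24.9 kcal/mol at B3LYP-D3(BJ)/def2-SVP, 31.4 kcal/mol at M06-2X/6-311+G(d,p), 32.2 kcal/mol at M06-2X/6-31G(d), 37.7 kcal/mol at ωB97X-D/def2-TZVP and 38.1 kcal/mol at ωB97M-V/def2-TZVP. Let us take the shifts one at a time. In electronic energy in the gas phase, the change from B3LYP-D3(BJ)/def2-SVP to M06-2X/6-311+G(d,p)//B3LYP-D3(BJ)/def2-SVP raises the barrier, counted from the reactant at its lowest located minimum, by 6.5 kcal/mol. Next, in electronic energy in the gas phase, the change from B3LYP-D3(BJ)/def2-SVP to M06-2X/6-31G(d)//B3LYP-D3(BJ)/def2-SVP raises the barrier, counted from the reactant at its lowest located minimum, by 7.3 kcal/mol. Then, in electronic energy in the gas phase, the change from B3LYP-D3(BJ)/def2-SVP to ωB97X-D/def2-TZVP//B3LYP-D3(BJ)/def2-SVP raises the barrier, counted from the reactant at its lowest located minimum, by 12.8 kcal/mol.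

Last come the continuum media. The barrier, counted from the reactant at its lowest located minimum, rises by 1.5 kcal/mol on the way from the gas phase into the SMD (solvation model based on density) continuum model of toluene, at B3LYP-D3(BJ)/def2-SVP, in electronic energy. Beside it, the barrier, counted from the reactant at its lowest located minimum, rises by 1.9 kcal/mol on the way from the gas phase into a conductor-like polarizable continuum model of toluene, at B3LYP-D3(BJ)/def2-SVP, in electronic energy. The other medium comes as a pair too. The barrier, counted from the reactant at its lowest located minimum, rises by 2.9 kcal/mol on the way from the gas phase into the SMD (solvation model based on density) continuum model of acetonitrile, at B3LYP-D3(BJ)/def2-SVP, in electronic energy. Beside that, the barrier, counted from the reactant at its lowest located minimum, rises by 3.5 kcal/mol on the way from the gas phase into a conductor-like polarizable continuum model of acetonitrile, at B3LYP-D3(BJ)/def2-SVP, in electronic energy.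

Where does the step lead? We find a reaction energy of 8.8 kcal/mol between the minima at the two ends of the path, in electronic energy at ωB97M-V/def2-TZVP//B3LYP-D3(BJ)/def2-SVP in the gas phase. We also have a reaction energy of -1.0 kcal/mol between the minima at the two ends of the path, in electronic energy at B3LYP-D3(BJ)/def2-SVP in the gas phase. We then reach a reaction energy of 18.4 kcal/mol between the separate, relaxed molecules of the two sides, in electronic energy at ωB97M-V/def2-TZVP//B3LYP-D3(BJ)/def2-SVP in the gas phase. The blind forecast of 9.0 kcal/mol for the reaction energy in electronic energy between the separate, relaxed molecules of the two sides at ωB97M-V/def2-TZVP//B3LYP-D3(BJ)/def2-SVP in the gas phase proved 9.4 kcal/mol too low.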